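I start with the drawing: `C/[C:8]([CH3:6])=[C:5](\c1ccc(C#N)cc1)[CH:1]=[O:4]>>C[C:8](=[CH2:6])/[C:5](c1ccc(C#N)cc1)=[CH:1]\[OH:4]`. C1 carries O4 as an aldehyde group. C5 stands next to C1 and carries the aryl ring with its cyano group. C8 is joined to C5 by the double bond and carries two methyl groups. One of them is C6, and C6 holds H6.

Now I commit to the bonds. H6-O4 forms. H6-C6 breaks. C6-C8 rises to a double bond, and so does C5-C1. C8-C5 drops to a single bond, and so does C1-O4. One hydrogen moves, and the double bonds move with it.

The step drawn here, read from left to right, is a [1,5] sigmatropic shift of hydrogen from a methyl group, cis to the carbonyl group, to the oxygen of an enone or enal, giving a dienol.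

What should this cost? I take the climb as the forecaster saw it. The forecaster argued that the carbonyl group must twist before the hydrogen can move. The forecaster reasoned that the hydrogen would have to bridge a carbon and an oxygen far apart. It reasoned that the climb from the enal would have to pay for both.

Then I take the end of the step. The forecaster reasoned that the product would gain a conjugated diene. It thought that losing the carbon-oxygen double bond would cost more than that gain. It expected the dienol to lie above the enal.

I need a setting before any number. The setting, unless another is named: electronic energy, ωB97M-V/def2-TZVP//B3LYP-D3(BJ)/def2-SVP, the gas phase, with a barrier measured from the reactant at its lowest located minimum.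

How high is the climb? The calculation finds a barrier of 28.4 kcal/mol at ωB97M-V/def2-TZVP//B3LYP-D3(BJ)/def2-SVP in the gas phase, in electronic energy, above the reactant at its lowest located minimum. The blind forecast of 36.0 kcal/mol for the barrier in electronic energy above the reactant at its lowest located minimum at ωB97M-V/def2-TZVP//B3LYP-D3(BJ)/def2-SVP in the gas phase was 7.6 kcal/mol too high.

From where else can I count? The path has a minimum of its own at the reactant end. Counted from that point, the saddle point stands at a barrier of 28.3 kcal/mol at ωB97M-V/def2-TZVP//B3LYP-D3(BJ)/def2-SVP in the gas phase, in electronic energy, above the minimum at the reactant end of the path.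

Next I keep the geometries and change the level. With the saddle point and the minima on both sides kept as optimised at B3LYP-D3(BJ)/def2-SVP, the barrier in electronic energy above the reactant at its lowest located minimum in the gas phase comes to 25.0 kcal/mol at B3LYP-D3(BJ)/def2-SVP, 30.5 kcal/mol at M06-2X/6-31G(d), 23.3 kcal/mol at PBE0-D3(BJ)/def2-SVP, 27.3 kcal/mol at ωB97X-D/def2-SVP and 28.4 kcal/mol at ωB97M-V/def2-TZVP.

I set each one against the level that made the geometries. With B3LYP-D3(BJ)/def2-SVP as the reference, M06-2X/6-31G(d)//B3LYP-D3(BJ)/def2-SVP gives a barrier, counted from the reactant at its lowest located minimum, that is 5.5 kcal/mol higher, in electronic energy in the gas phase. Next, with B3LYP-D3(BJ)/def2-SVP as the reference, PBE0-D3(BJ)/def2-SVP//B3LYP-D3(BJ)/def2-SVP gives a barrier, counted from the reactant at its lowest located minimum, that is 1.7 kcal/mol lower, in electronic energy in the gas phase. Then, with B3LYP-D3(BJ)/def2-SVP as the reference, ωB97X-D/def2-SVP//B3LYP-D3(BJ)/def2-SVP gives a barrier, counted from the reactant at its lowest located minimum, that is 2.3 kcal/mol higher, in electronic energy in the gas phase.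

Where does the step lead? It leads to the dienol. The step has a reaction energy of 6.2 kcal/mol at ωB97M-V/def2-TZVP//B3LYP-D3(BJ)/def2-SVP in the gas phase, in electronic energy, between the reactant and the product, each at its lowest located minimum. The path has a reaction energy of 6.2 kcal/mol at ωB97M-V/def2-TZVP//B3LYP-D3(BJ)/def2-SVP in the gas phase, in electronic energy, between the minima at the two ends of the path. It also has a reaction energy of 7.2 kcal/mol at B3LYP-D3(BJ)/def2-SVP in the gas phase, in electronic energy, between the minima at the two ends of the path. The blind forecast of 11.0 kcal/mol for the reaction energy in electronic energy between the reactant and the product, each at its lowest located minimum at ωB97M-V/def2-TZVP//B3LYP-D3(BJ)/def2-SVP in the gas phase was 4.8 kcal/mol too high.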